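Groups first, straight off the drawing: `Fc1c(F)c(F)c([N:8]=[N+:9]=[N-:5])c(F)c1F.CN(C)C(=O)[C:1]#[N:4]>>CN(C)C(=O)[c:1]1[n:8](-c2c(F)c(F)c(F)c(F)c2F)[n:9][n:5][n:4]1`.

On the left I have two molecules. N8 is the azide nitrogen bonded to the ring, and that ring carries five fluorine atoms. N9 stands in the middle of the azide chain. N5 is its terminal nitrogen, with nothing else on it. In the partner, C1 is the cyano carbon, and it carries the dimethylamide group through the carbonyl carbon. N4 is the cyano nitrogen, also with nothing else on it. Now the right side. N8-C1 is a new bond there. N5-N4 is a new bond there too. That makes two bonds that form, and no drawn bond breaks. The new ring in the product has one carbon and four nitrogens, five atoms in all. The fluorinated ring stays on N8, and the dimethylamide group stays on C1.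

As drawn, from left to right, this step is a 1,3-dipolar cycloaddition of an organic azide to a cyano group.

Where was the geometry found? The saddle point and the minima on both sides were optimised at B3LYP-D3(BJ)/def2-SVP. Every other level here is a single point on those geometries. Two things are open. How far does the barrier differ from level to level? And what number does each level give? I need my terms before any energy. Here the level is B3LYP-D3(BJ)/def2-SVP in the gas phase, energies are told in electronic energy and a barrier is measured from the separated molecules, save where something else is named.

I take the levels by name, one name after another, and within a name one basis set after another. I settle each one before I move on. First stop. From B3LYP-D3(BJ)/def2-SVP to B3LYP/6-31G(d)//B3LYP-D3(BJ)/def2-SVP the barrier, counted from the separated molecules, rises by 6.5 kcal/mol; both barriers are in electronic energy in the gas phase. Second stop, the same basis set with the other form of that name. From B3LYP-D3(BJ)/def2-SVP to B3LYP-D3(BJ)/6-31G(d)//B3LYP-D3(BJ)/def2-SVP the barrier, counted from the separated molecules, moves by 0.7 kcal/mol: the two values count as about the same; both barriers are in electronic energy in the gas phase. Third stop, a new name. From B3LYP-D3(BJ)/def2-SVP to M06-2X/6-311+G(d,p)//B3LYP-D3(BJ)/def2-SVP the barrier, counted from the separated molecules, rises by 5.3 kcal/mol; both barriers are in electronic energy in the gas phase. Fourth stop, that name with another basis set. From B3LYP-D3(BJ)/def2-SVP to M06-2X/6-31G(d)//B3LYP-D3(BJ)/def2-SVP the barrier, counted from the separated molecules, rises by 3.8 kcal/mol; both barriers are in electronic energy in the gas phase. Fifth stop, a new name again. From B3LYP-D3(BJ)/def2-SVP to ωB97X-D/def2-TZVP//B3LYP-D3(BJ)/def2-SVP the barrier, counted from the separated molecules, rises by 8.1 kcal/mol; both barriers are in electronic energy in the gas phase.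

Those are the shifts. Now I write down the barriers themselves, in the same order. One set of structures, the saddle point and the minima on both sides as optimised at B3LYP-D3(BJ)/def2-SVP, gives a barrier in electronic energy above the separated molecules in the gas phase of 15.0 kcal/mol at B3LYP-D3(BJ)/def2-SVP, 21.5 kcal/mol at B3LYP/6-31G(d), 14.3 kcal/mol at B3LYP-D3(BJ)/6-31G(d), 20.3 kcal/mol at M06-2X/6-311+G(d,p), 18.8 kcal/mol at M06-2X/6-31G(d) and 23.1 kcal/mol at ωB97X-D/def2-TZVP.

Now the reaction energies, in that order again. I begin with a -31.6 kcal/mol reaction energy between the separate, relaxed molecules of the two sides, in electronic energy at B3LYP-D3(BJ)/def2-SVP in the gas phase. Next I note a -25.2 kcal/mol reaction energy between the separate, relaxed molecules of the two sides, in electronic energy at B3LYP/6-31G(d)//B3LYP-D3(BJ)/def2-SVP in the gas phase. Then I write a -32.4 kcal/mol reaction energy between the separate, relaxed molecules of the two sides, in electronic energy at B3LYP-D3(BJ)/6-31G(d)//B3LYP-D3(BJ)/def2-SVP in the gas phase. The new name brings a -30.8 kcal/mol reaction energy between the separate, relaxed molecules of the two sides, in electronic energy at M06-2X/6-311+G(d,p)//B3LYP-D3(BJ)/def2-SVP in the gas phase. Its other basis set brings a -35.9 kcal/mol reaction energy between the separate, relaxed molecules of the two sides, in electronic energy at M06-2X/6-31G(d)//B3LYP-D3(BJ)/def2-SVP in the gas phase. My list closes with a -31.0 kcal/mol reaction energy between the separate, relaxed molecules of the two sides, in electronic energy at ωB97X-D/def2-TZVP//B3LYP-D3(BJ)/def2-SVP in the gas phase.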